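Notes to self: one step, one forecast, then the numbers. The forecaster saw the structures, the bonds that change, the level, the medium and what was asked; it saw no number of the calculation. The reaction as drawn: `COC(=O)[C:1](C)=[N+:5]=[N-:2].COCC[C:4]#[CH:7]>>COCC[C:4]1=[CH:7][C@:1](C)(C(=O)OC)[N:5]=[N:2]1`. The step drawn here, read from left to right, is a 1,3-dipolar cycloaddition of a diazo compound to an alkyne. Partner A is `COC(=O)[C:1](C)=[N+:5]=[N-:2]`, which bears C1, N2 and N5, and partner B is `[CH:7]#[C:4]CCOC`, which bears C4 and C7.

Reading the drawing first. C1 carries a methyl group and the ester group and is double-bonded to N5, which has the formal plus charge. N5 is double-bonded in turn to the end nitrogen N2, which has the formal minus charge. In the other molecule C4 and C7 are joined by a triple bond: C7 carries a hydrogen and C4 carries the methoxyethyl chain. Two bonds form, C1-C7 and N2-C4, so a five-membered ring closes through C1, N5, N2, C4 and C7. In the product C1-N5 drops to a single bond, and C4 and C7 are joined by a double bond inside the ring.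

From these structures the forecaster reasoned that the ester on C1 would pull electron density out of the dipole and lower its filled orbital. It reasoned that this would slow a reaction with an alkyne carrying only an alkyl chain. The forecaster concluded that the barrier would be typical of a stabilised diazo compound meeting an unactivated alkyne. The forecaster reasoned that C1-C7 would form ahead of N2-C4 because it pictured C1 as the nucleophilic end and C7 as the electrophilic one. It expected N2-C4 to stand considerably longer than C1-C7 at the saddle point. The forecaster judged that both bonds would still be stretched and the alkyne only moderately bent, and it concluded that the transition state would sit midway, neither early nor late.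

Now the calculation. It locates a saddle point with a single imaginary frequency of 480i cm-1, and the path has a single stage. Of the stretching of the two forming bonds in the imaginary mode, C1-C7 makes up 57%, and the partner share is the next figure: of the stretching of the two forming bonds in the imaginary mode, N2-C4 makes up 43%.

Take the carbon-carbon bond. The path closes with C1-C7 measuring 1.50 Å at the product end of the path, and the optimised saddle point has C1-C7 measuring 2.20 Å at the transition state. The forecast of 2.25 Å for C1-C7 turned out 0.05 Å too long, which counts as a hit.

The carbon-nitrogen bond comes next. Its path closes with N2-C4 measuring 1.44 Å at the product end of the path, and the saddle point has N2-C4 measuring 2.29 Å at the transition state. The forecast of 2.65 Å for N2-C4 turned out 0.36 Å too long.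

Bond orders now: by bond order is meant the Wiberg bond order in the IAO basis, by charge the IAO charge, at B3LYP-D3(BJ)/def2-SVP. The bond order of C1-C7 at the transition state, 0.31, and that of N2-C4, 0.27, are about the same. Among the bonds drawn as multiple, the saddle point has a bond order of 1.23 for C1-N5 at the transition state, a bond order of 2.53 for C7-C4 and a bond order of 2.28 for N5-N2. Measured along the way, C1-C7 has covered 31% of the way to its product bond order, and N2-C4 has covered 25% of the way to its product bond order. The two forming bonds have made 28% of their change in bond order on average. The blind forecast that the transition state would be central does not hold: this is an early transition state.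

Charges on the two carbon ends of the new carbon-carbon bond: the path starts with -0.11 e on C1 at the reactant end of the path and has 0.00 e on C1 at the transition state. For the alkyne end it starts with -0.25 e on C7 at the reactant end of the path and has -0.25 e on C7 at the transition state. Turning to the frontier orbitals of the two partners, the gap from the HOMO of partner B to the LUMO of partner A at B3LYP-D3(BJ)/def2-SVP, 5.0 eV, is smaller than the gap from the HOMO of partner A to the LUMO of partner B at B3LYP-D3(BJ)/def2-SVP, 7.2 eV.

Now the cost of reaching the saddle point. Unless something else is named, an energy here is an electronic energy at PBE0-D3(BJ)/def2-TZVP on geometries from B3LYP-D3(BJ)/def2-SVP in the gas phase and a barrier is counted from the complex of the two partners. The electronic distortion energy of partner A at B3LYP-D3(BJ)/def2-SVP in the gas phase, 20.4 kcal/mol, is larger than that of partner B, 11.4 kcal/mol. Against that stands an electronic interaction energy of -18.1 kcal/mol between the two distorted partners at the transition state at B3LYP-D3(BJ)/def2-SVP in the gas phase. The 20.4 kcal/mol of electronic energy to distort partner A, the 11.4 kcal/mol of electronic energy to distort partner B and the electronic interaction energy of -18.1 kcal/mol between them add up to the barrier of 13.7 kcal/mol in electronic energy above the separated molecules at B3LYP-D3(BJ)/def2-SVP in the gas phase. The other starting point comes next, with a barrier of 20.2 kcal/mol above the complex of the two partners, in electronic energy at B3LYP-D3(BJ)/def2-SVP in the gas phase. The depth of the complex is no sharp number here: in a double-zeta basis close partners borrow each other's basis functions, and that lowers both the complex and the transition state by a few kcal/mol against the separated molecules. At B3LYP-D3(BJ)/def2-SVP, in electronic energy, a conductor-like polarizable continuum model of acetonitrile in place of the gas phase raises the barrier, counted from the separated molecules, by 1.6 kcal/mol. The step as a whole comes with a -46.3 kcal/mol reaction energy between the minima at the two ends of the path, in electronic energy at PBE0-D3(BJ)/def2-TZVP//B3LYP-D3(BJ)/def2-SVP in the gas phase.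

The climb from the complex remains. The calculation arrives at a barrier of 20.0 kcal/mol above the complex of the two partners, in electronic energy at PBE0-D3(BJ)/def2-TZVP//B3LYP-D3(BJ)/def2-SVP in the gas phase. The blind forecast of 23.0 kcal/mol for the barrier in electronic energy above the complex of the two partners at PBE0-D3(BJ)/def2-TZVP//B3LYP-D3(BJ)/def2-SVP in the gas phase turned out 3.0 kcal/mol too high.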